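Let us put the two reactants on the board, `[H]/N=[C:2]1\C(=C)O[CH2:3]1` and `[CH2:1]=[CH2:7]`, and read what sits where. The ring has four members: an oxygen, the methylene carbon C3, the carbon C2, and a fourth carbon that carries an exocyclic methylene group. C2 bears the imine nitrogen by a double bond and is bonded within the ring to C3 and to that fourth carbon. C3 sits between C2 and the ring oxygen. The other reactant is plain ethylene, C1 and C7, with only hydrogens on both carbons.

Now the product, `[H]/N=[C:2]1/C(=C)O[CH2:3][CH2:1][CH2:7]1`. The ring has six members, and C1 and C7 stand between C3 and C2. Reading the two drawings side by side, C3-C2 breaks, C3-C1 forms, C7-C2 forms, and C7-C1 drops to a single bond. The four reacting atoms make a ring of four at the saddle point.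

What would one expect from the drawings alone? The forecaster reasoned that one sigma bond and one pi bond in a four-atom ring should make an unfavourable arrangement. It reasoned that the two new bonds should therefore be made very unevenly, with radical character on the ring fragments. The forecaster thought, mistakenly, that a radical growing at C2 would be spread over the imine and the neighbouring methylene-bearing carbon (any allylic spread would reach the exocyclic methylene, not that ring carbon); it also thought that C3 would be steadied by the lone pairs of the oxygen next to it. It reasoned that the small ring should give way readily, so that C3-C2 would be stretched but not broken at the saddle point. Of the two changing bonds at C2, the forecaster expected C7-C2 to be further along than C3-C2, because bonding at the imine carbon would leave the remaining radical at C3 beside oxygen. For the barrier, the forecaster argued that ethylene has no helping group and would have to give up its pi bond, so the climb should be that of a forced ring expansion and not that of a smooth pericyclic step.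

Now the saddle point itself. How long are the three bonds there? The calculation gives C3-C1 at 2.39 Å and C7-C2 at 1.74 Å and C3-C2 at 1.87 Å at the transition state. On the new bond at the imine carbon: the forecast of 2.20 Å for C7-C2 is 0.46 Å longer than the calculated value. On the ring bond that opens: the forecast of 2.10 Å for C3-C2 is 0.23 Å longer than the calculated value.

Lengths alone do not tell us how far each bond has come, and for that we turn to bond orders; charges are IAO charges and bond orders are Wiberg bond orders in the IAO basis, at B3LYP-D3(BJ)/def2-SVP on the data set's geometries. On the bond to C2: C7-C2 has made 67% of its change in bond order at the transition state. On the ring bond: C3-C2 has made 39% of its change in bond order. On these two changing bonds: the blind forecast that C7-C2 would be further along than C3-C2 at the transition state holds: at the transition state, C7-C2 is further along than C3-C2. At the other corner, C3-C1 has made 25% of its change in bond order at the transition state, and at the transition state, C3-C1 is less advanced than C7-C2. The ethylene bond shows a bond order of 1.28 for C7-C1 at the transition state. Where does the charge sit on the four atoms? The calculation puts a charge of 0.16 e on C2 and a charge of -0.28 e on C7, the two atoms of the bond at the imine carbon. Over the whole set, the three forming and breaking bonds have made 44% of their change in bond order on average, and the transition state is central.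

Only now do we ask about energy. A word on conventions: what follows is electronic energy at B3LYP-D3/TZVP in the gas phase wherever nothing else is named, with each barrier counted from the separate reactants, each as the data set optimised it on its own. The RGD1 data set reports no path followed from this saddle point at a DFT level; it assigned the saddle point to this reaction with a trained classifier; the energies, at B3LYP-D3/TZVP, are the set's own, and the bond orders and charges are ours, at B3LYP-D3(BJ)/def2-SVP on the set's geometries. How high is the climb? The calculation gives a 72.5 kcal/mol barrier in electronic energy at B3LYP-D3/TZVP in the gas phase (above the separate reactants, each as the data set optimised it on its own). On the barrier: the blind forecast of 41.0 kcal/mol for the barrier in electronic energy at B3LYP-D3/TZVP in the gas phase (above the separate reactants, each as the data set optimised it on its own) lies 31.5 kcal/mol under the calculated value. How do the two sides compare? The calculation gives a reaction energy in electronic energy at B3LYP-D3/TZVP in the gas phase (between the molecules of the two sides, each as the data set optimised it on its own) that comes to -43.0 kcal/mol. For the way back from the six-membered ring, it gives a reverse barrier in electronic energy at B3LYP-D3/TZVP in the gas phase (above the product as the data set optimised it on its own) that comes to 115.5 kcal/mol.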